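`C[C:7](C)=[N+:5]=[N-:8].CCC(=O)[C:3](C)=[CH2:2]>>CCC(=O)[C@:3]1(C)[N:8]=[N:5][C:7](C)(C)[CH2:2]1`

`C[C:7](C)=[N+:5]=[N-:8].C[C:3](C1CCC1)=[CH2:2]>>C[C:7]1(C)[N:5]=[N:8][C@@:3](C)(C2CCC2)[CH2:2]1`

As drawn, from left to right, either reaction is a 1,3-dipolar cycloaddition of a diazo compound to an alkene.

The single change between the two structures is the group on C3: a propanoyl group in the propanoyl member, a cyclobutyl group in the cyclobutyl member. Everything else in the drawing is shared. The diazo partner is one molecule in both: a carbon, C7, with two methyl groups, joined to N5, which is joined to the terminal N8. The alkene has a bare methylene end, C2, double-bonded to C3, and C3 also carries a methyl group. In the propanoyl member the changed group is a ketone: its carbonyl carbon is attached to C3 and carries an ethyl group. In the cyclobutyl member a carbon of a four-membered ring is attached to C3. Either way, the group sits directly on an atom that takes a new bond. Two bonds form in each reaction: C7-C2 and N8-C3. C7-N5 drops to a single bond, and C2-C3 drops to a single bond. No bond is drawn as breaking. Each product is a five-membered ring of C3, N8, N5, C7 and C2, with a double bond between the two nitrogens. C7 keeps its two methyl groups, and C3 holds its methyl group and the changed group.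

Both members' barriers are counted from the separated molecules; the geometries come from B3LYP-D3(BJ)/def2-SVP for both levels; two barriers that lie 1.0 kcal/mol or less apart count as too close to call; the barriers are given in electronic energy, in the gas phase. At M06-2X/def2-TZVP one finds a barrier of 6.9 kcal/mol for the propanoyl member and of 14.7 kcal/mol for the cyclobutyl member; the gap is 7.8 kcal/mol, and the lower barrier is the propanoyl member's. For the propanoyl member the barrier at ωB97M-V/def2-TZVP is 5.4 kcal/mol, for the cyclobutyl member it is 12.7 kcal/mol; between the two lies a gap of 7.3 kcal/mol, the propanoyl member being the lower. From M06-2X/def2-TZVP to ωB97M-V/def2-TZVP the propanoyl member's barrier moves by -1.5 kcal/mol and the cyclobutyl member's by -2.0 kcal/mol; with its sign, as the cyclobutyl member's barrier less the propanoyl member's, the gap reads +7.8 kcal/mol and then +7.3 kcal/mol: a move of 0.5 kcal/mol. With 155 pairs of 176 reactions of this class counted, by size, the median move is 1.2 kcal/mol for a barrier and 0.3 kcal/mol for a gap, and eight gaps of ten move by 0.5 kcal/mol or less; the order that is called at M06-2X/def2-TZVP, in 130 pairs, stands at ωB97M-V/def2-TZVP in 127, is turned round in none and is too close to call in 3; the class's count takes in this pair too. When a further pair of the class is taken up, the gap at ωB97M-V/def2-TZVP is estimated as the gap at M06-2X/def2-TZVP, plus or minus 0.5 kcal/mol in eight cases of ten; the barriers themselves move at least twice as far: 1.2 kcal/mol in the median against 0.3 kcal/mol; how true either level is lies outside these numbers. For this pair the gap's move is 0.5 kcal/mol: within the 0.5 kcal/mol that covers eight cases of ten; the order of the two holds, with the propanoyl member the lower at M06-2X/def2-TZVP as at ωB97M-V/def2-TZVP.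

How often such an estimate holds was counted on some computed cases of the class; for further cases it may hold less often.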